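A: Start with what hangs on the skeleton of `N#C[C:6]1=[C:3](Cl)[C@H:2]2O[C@@H:1]1[CH:7]=[CH:8]2`. C1 and C2 are bridgeheads, each bonded to the bridging oxygen and each carrying one hydrogen. C6 carries the cyano group and is bonded to C1. C3 carries the chlorine and is bonded to C2. C7 and C8 carry hydrogen only.

B: So two carbon bridges join the bridgeheads, one bare and one substituted. What can leave?

A: Either one. On the first fork, C2-C8 and C1-C7 break: `N#C[C:6]1=[C:3](Cl)[C@H:2]2O[C@@H:1]1[CH:7]=[CH:8]2>>N#C[c:6]1[c:3](Cl)[cH:2]o[cH:1]1.[CH:8]#[CH:7]`. C7 and C8 depart as a bare alkyne, and the furan ring keeps the chlorine and the cyano group. On the second fork, C2-C3 and C1-C6 break: `N#C[C:6]1=[C:3](Cl)[C@H:2]2O[C@@H:1]1[CH:7]=[CH:8]2>>N#C[C:6]#[C:3]Cl.o1[cH:2][cH:8][cH:7][cH:1]1`. C3 and C6 depart as the chloro-cyano alkyne, and an unsubstituted furan stays behind.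

B: Two bonds break on each fork, then, and both forks use the same bridgeheads. What would one expect from the structures alone?

A: The forecaster reasoned that C7 and C8 would offer no group to take up charge, and that this path would have to stay symmetric and nonpolar. It reasoned that the cyano group would let the bond at C6 stretch early and pass negative charge on to nitrogen. The forecaster argued that the chlorine on C3 would tolerate a polarized cleavage. It reasoned that the bridgehead side would turn somewhat cationic and draw on the oxygen lone pair. The forecaster expected that a polar transition state would lie below a symmetric one. The forecaster expected that the departure of the substituted bridge would have the lower barrier.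

B: Unless something else is named, an energy here is an electronic energy at ωB97M-V/def2-TZVP on geometries from B3LYP-D3(BJ)/def2-SVP in the gas phase, and a barrier is counted from the reactant at its lowest located minimum. Concerning the two barriers, the blind forecast that the loss of more substituted bridge path would have the lower barrier does not hold: the barrier in electronic energy above the reactant at its lowest located minimum at ωB97M-V/def2-TZVP//B3LYP-D3(BJ)/def2-SVP in the gas phase on the loss of less substituted bridge path, 43.6 kcal/mol, and that on the loss of more substituted bridge path, 43.6 kcal/mol, are about the same.

A: Let us put that as a single gap. The barrier in electronic energy above the reactant at its lowest located minimum at ωB97M-V/def2-TZVP//B3LYP-D3(BJ)/def2-SVP in the gas phase of the loss of more substituted bridge path and that of the loss of less substituted bridge path lie 0.0 kcal/mol apart, which counts as about the same. Between the two forks, the loss of less substituted bridge path and the loss of more substituted bridge path lie too close to name a winner.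

B: And the energies of the two sides of each reaction?

A: Counting through to the products, the reaction energy in electronic energy between the separate, relaxed molecules of the two sides at ωB97M-V/def2-TZVP//B3LYP-D3(BJ)/def2-SVP in the gas phase on the loss of less substituted bridge path, 19.8 kcal/mol, is lower than that on the loss of more substituted bridge path, 23.2 kcal/mol.

B: Now the transition states themselves. What sets them apart?

A: A word on the measures comes first: the bond orders are of Wiberg's kind, in the IAO basis and the charges are IAO charges, at B3LYP-D3(BJ)/def2-SVP. As for their place on the path, the transition state is late in both paths. The two paths are about the same in the mean share of their change in bond order that the two breaking bonds have made and the charge on C1, all at the transition state. The contrast lies in how evenly the two breaking bonds go: the synchronicity at the transition state of the loss of more substituted bridge path, 0.76, is smaller than that at the transition state of the loss of less substituted bridge path, 0.96.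

B: On the second fork, which of the two bonds stays back?

A: Looking at C2-C3 and C1-C6, at the transition state of the loss of more substituted bridge path, C2-C3 is less advanced than C1-C6.

B: What about the carbons of each departing bridge, and the bridgehead C2?

A: The bare bridge shows a charge of -0.21 e on C7 at the transition state of the loss of less substituted bridge path and a charge of -0.20 e on C8, and its bridgehead shows a charge of 0.04 e on C2. The substituted bridge shows a charge of -0.15 e on C6 at the transition state of the loss of more substituted bridge path and a charge of -0.06 e on C3, and its bridgehead shows a charge of 0.06 e on C2.

B: One last check on the barriers. What do the energies on the geometry's own footing give?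

A: There, the barrier in electronic energy above the reactant at its lowest located minimum at B3LYP-D3(BJ)/def2-SVP in the gas phase on the loss of more substituted bridge path, 33.9 kcal/mol, is lower than that on the loss of less substituted bridge path, 39.3 kcal/mol.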